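Two structures and one arrow, and I read them as drawn: `CC(C)(C)[C:3]#[N+:4][N-:2]C.N#CC[CH:5]=[CH2:9]>>CC(C)(C)[C:3]1=[N:4][N:2](C)[C@@H:5](CC#N)[CH2:9]1`. The forecaster thought at once of a new ring that would close here. As drawn, from left to right, this step is a 1,3-dipolar cycloaddition of a nitrile imine to an alkene. Partner A is `C[N-:2][N+:4]#[C:3]C(C)(C)C`, which bears N2, C3 and N4, and partner B is `[CH2:9]=[CH:5]CC#N`, which bears C5 and C9.

I take partner A atom by atom. C3 carries the tert-butyl group. N4 stands between C3 and N2. N2 carries the methyl group. The drawing puts a formal plus on N4 and a formal minus on N2. Now partner B. C5 carries the cyanomethyl group, and C9 is the methylene end. The cyano group stays outside the new ring. On the right of the arrow, C3-C9 is a new bond and N2-C5 is a new bond. C9-C5 drops to a single bond. C3-N4 is drawn triple on the left and double on the right. I count the ring atoms of the product: C3, N4, N2, C5, C9. That makes five.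

Now I follow the forecaster's reasoning, one step at a time. The forecaster reasoned that the cyanomethyl group would leave the alkene almost unactivated. It reasoned that the carbon end of the dipole would be the more nucleophilic end and would lead. That should make C3-C9 the shorter forming bond at the transition state. It guessed a length for each of the two, and it expected both to stay long. The forecaster argued that the dipole should be reactive. It thought that the main distortion would be the bending of the linear dipole. It guessed a figure for the barrier above the complex of the two partners. The forecaster reasoned that two strong bonds would form and that the step would release much energy. It concluded that the transition state should come early on the path.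

I put that down and open the calculation. I take one question at a time.

What is the saddle point like? The reacting atoms form a ring of five atoms there. The calculation finds a single imaginary frequency of 301i cm-1. The path has a single stage.

Next, the frontier orbitals of the separate partners. One pair consists of the HOMO of partner A at -5.7 eV at B3LYP-D3(BJ)/def2-SVP and the LUMO of partner B at -0.2 eV at B3LYP-D3(BJ)/def2-SVP. The other pair consists of the HOMO of partner B at -7.7 eV at B3LYP-D3(BJ)/def2-SVP and the LUMO of partner A at -0.3 eV at B3LYP-D3(BJ)/def2-SVP. The gap from the HOMO of partner B to the LUMO of partner A at B3LYP-D3(BJ)/def2-SVP, 7.4 eV, is larger than the gap from the HOMO of partner A to the LUMO of partner B at B3LYP-D3(BJ)/def2-SVP, 5.5 eV. I note that and move on.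

How high is the step? Here the level is ωB97M-V/def2-TZVP//B3LYP-D3(BJ)/def2-SVP in the gas phase, energies are told in enthalpy and a barrier is measured from the complex of the two partners, save where something else is named. One set of structures, the saddle point and the minima on both sides as optimised at B3LYP-D3(BJ)/def2-SVP, gives a barrier in enthalpy above the complex of the two partners in the gas phase of 6.1 kcal/mol at B3LYP-D3(BJ)/def2-SVP, 9.1 kcal/mol at M06-2X/def2-TZVP, 5.9 kcal/mol at PBE0-D3(BJ)/def2-TZVP, 8.3 kcal/mol at ωB97X-D/def2-SVP and 8.2 kcal/mol at ωB97M-V/def2-TZVP. The blind forecast of 13.0 kcal/mol for the barrier in enthalpy above the complex of the two partners at ωB97M-V/def2-TZVP//B3LYP-D3(BJ)/def2-SVP in the gas phase proved 4.8 kcal/mol too high.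

I go on to the far end of the path. The closed ring comes with a reaction energy of -62.8 kcal/mol between the minima at the two ends of the path, in enthalpy at ωB97M-V/def2-TZVP//B3LYP-D3(BJ)/def2-SVP in the gas phase.

Now I return to the two forming bonds at the saddle point. The optimised structure has C3-C9 at 2.29 Å at the transition state. The forecast of 2.20 Å for C3-C9 proved 0.09 Å too short, which counts as a hit. The other forming bond is N2-C5 at 2.47 Å. The forecast of 2.42 Å for N2-C5 proved 0.05 Å too short, which counts as a hit.

For scale I look at the finished ring, which has C3-C9 at 1.52 Å at the product end of the path and N2-C5 at 1.47 Å.

How is the motion shared out? Of the stretching of the two forming bonds in the imaginary mode, C3-C9 makes up 63%. Of the stretching of the two forming bonds in the imaginary mode, N2-C5 makes up 37%.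

Now the electrons. By bond order is meant the Wiberg bond order in the IAO basis, by charge the IAO charge, at B3LYP-D3(BJ)/def2-SVP. The saddle point carries a C3-C9 bond order of 0.26 at the transition state and an N2-C5 bond order of 0.21. The bonds of the two partners show a C3-N4 bond order of 2.10, a C9-C5 bond order of 1.69 and an N2-N4 bond order of 1.43.

One question remains. How far have the forming bonds come? C3-C9 has made 26% of its change in bond order. N2-C5 has made 21% of its change in bond order. The two forming bonds have made 24% of their change in bond order on average. The blind forecast that the transition state would be early holds: this is an early transition state.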